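You asked me this: if one saddle point can be quoted as several barriers, which number is "the barrier" of this step?

Let us take it slowly, and begin with the drawing, because everything else hangs on it.

`CC[S@:1]([CH2:9][CH3:8])=[N:4]C(C)=O>>[CH2:8]=[CH2:9].CC[S:1][NH:4]C(C)=O`

On the left, S1 carries two ethyl groups and is drawn with a double bond to N4, and N4 bears an acetyl group. One of the ethyl groups is the reacting one: C9 sits on sulfur, and its neighbour C8 carries H8. The other ethyl group stays on sulfur throughout, and the acetyl group stays on nitrogen. Reading across the arrow, H8-N4 forms, H8-C8 breaks, C9-S1 breaks and C8-C9 rises to a double bond. The bond between sulfur and nitrogen is drawn double on the left and single on the right.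

As drawn, from left to right, this step is a syn elimination of a sulfilimine over five centres, the nitrogen taking the beta hydrogen, giving an alkene and a sulfenamide.

Three questions are now open. How high does the saddle point lie above the sulfilimine? How far does that figure move when the energy is taken at other levels on the same structures? And where does the step end in energy?

A barrier is a difference of two energies, so each quoted figure needs its convention stated. Here is ours: unless the sentence names something else, read every energy as electronic energy at ωB97M-V/def2-TZVP on geometries from B3LYP-D3(BJ)/def2-SVP in the gas phase and every barrier as measured from the minimum at the reactant end of the path. The step then has a barrier of 34.2 kcal/mol at ωB97M-V/def2-TZVP//B3LYP-D3(BJ)/def2-SVP in the gas phase, in electronic energy, above the minimum at the reactant end of the path.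

Now keep the geometries fixed and change only the level at which the energy is taken. Level after level on the same structures (the saddle point and the minima on both sides, from B3LYP-D3(BJ)/def2-SVP), the barrier in electronic energy above the minimum at the reactant end of the path in the gas phase reads 23.5 kcal/mol at B3LYP-D3(BJ)/def2-SVP, 26.9 kcal/mol at B3LYP-D3(BJ)/6-31G(d), 28.1 kcal/mol at B3LYP-D3(BJ)/def2-TZVP, 27.8 kcal/mol at ωB97X-D/def2-SVP and 34.2 kcal/mol at ωB97M-V/def2-TZVP.

Each alternative can also be set against the level that supplied the geometries. For the first alternative, with B3LYP-D3(BJ)/def2-SVP as the reference, B3LYP-D3(BJ)/6-31G(d)//B3LYP-D3(BJ)/def2-SVP gives a barrier, counted from the minimum at the reactant end of the path, that is 3.4 kcal/mol higher, in electronic energy in the gas phase. For the second, with B3LYP-D3(BJ)/def2-SVP as the reference, B3LYP-D3(BJ)/def2-TZVP//B3LYP-D3(BJ)/def2-SVP gives a barrier, counted from the minimum at the reactant end of the path, that is 4.6 kcal/mol higher, in electronic energy in the gas phase. For the third, with B3LYP-D3(BJ)/def2-SVP as the reference, ωB97X-D/def2-SVP//B3LYP-D3(BJ)/def2-SVP gives a barrier, counted from the minimum at the reactant end of the path, that is 4.3 kcal/mol higher, in electronic energy in the gas phase.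

That leaves the far end of the path, where the sulfilimine has become the alkene and the sulfenamide.

The step has a reaction energy of -6.7 kcal/mol at B3LYP-D3(BJ)/def2-SVP in the gas phase, in electronic energy, between the minima at the two ends of the path. It also has a reaction energy of -1.4 kcal/mol at ωB97M-V/def2-TZVP//B3LYP-D3(BJ)/def2-SVP in the gas phase, in electronic energy, between the minima at the two ends of the path.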